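A: The forecaster saw the structures, the bonds that change, the level and the medium. It saw no number from the calculation. The reaction as drawn is `C[CH2:1][CH:9](C[C:8](O)=[O:6])[OH:3]>>C[CH2:1][C:8](O)(C[CH:9]=[O:3])[OH:6]`.

B: Read me the drawing. What is attached to what?

A: C1 is the methylene of an ethyl group on C9, and C9 also carries the hydroxyl oxygen O3. C8 is the acid carbon, joined to C9 through one methylene, and O6 is its carbonyl oxygen.

B: And which bonds have to change?

A: C1-C9 breaks and C8-C1 forms. O3-H3 breaks and O6-H3 forms. C9-O3 rises to a double bond, and C8-O6 drops to a single bond. The reacting atoms form a ring of six atoms at the transition state.

B: So a carbon moves as well as a hydrogen. What did the forecaster make of that?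

A: The forecaster reasoned that a migrating carbon would be costly compared with a migrating hydrogen. It argued that the ethyl group would have to travel between two centres separated by one atom.

B: And the energy of the product?

A: The forecaster judged the step to be uphill, since the acid would give up its stabilization on becoming a diol at C8. It reasoned that the plain alkyl chain would support carbanion-like character at C1 poorly. It also expected the new carbonyl at C9 to offer little compensation.

B: Where should that put the saddle point?

A: Toward the product side, the forecaster concluded. C1 should stand far from C9, and the bond to C8 should be developed. H3 should be on its way to O6, with O3-H3 stretched. The forecaster guessed a figure for the barrier and one for each of the two breaking bonds, and it called the transition state late.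

B: Then let us go to the calculation. On what footing are the energies?

A: On this one: what follows is electronic energy at ωB97M-V/def2-TZVP on geometries from B3LYP-D3(BJ)/def2-SVP in the gas phase wherever nothing else is named, with each barrier counted from the minimum at the reactant end of the path.

B: Start with the two ends of the path, then the climb.

A: Between the ends stands a 17.5 kcal/mol reaction energy in electronic energy between the minima at the two ends of the path at ωB97M-V/def2-TZVP//B3LYP-D3(BJ)/def2-SVP in the gas phase. For the climb, the calculation gives a barrier in electronic energy above the minimum at the reactant end of the path at ωB97M-V/def2-TZVP//B3LYP-D3(BJ)/def2-SVP in the gas phase that comes to 82.2 kcal/mol. The blind forecast of 66.0 kcal/mol for the barrier in electronic energy above the minimum at the reactant end of the path at ωB97M-V/def2-TZVP//B3LYP-D3(BJ)/def2-SVP in the gas phase was 16.2 kcal/mol too low.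

B: Now the carbon that leaves. What happens to its bond?

A: The optimised structures have C1-C9 measuring 1.54 Å at the reactant end of the path and C1-C9 measuring 2.19 Å at the transition state. The forecast of 2.15 Å for C1-C9 was 0.04 Å too short, which counts as a hit.

B: And the hydrogen on O3?

A: The path begins with O3-H3 measuring 0.97 Å at the reactant end of the path, and the saddle point has O3-H3 measuring 1.44 Å at the transition state. The forecast of 1.25 Å for O3-H3 was 0.19 Å too short.

B: What about the two bonds that form?

A: The saddle point has C8-C1 measuring 2.26 Å and O6-H3 measuring 1.07 Å. The path ends with C8-C1 measuring 1.54 Å at the product end of the path and O6-H3 measuring 0.97 Å.

B: What moves in the crossing itself?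

A: The saddle point has a single imaginary frequency of 713i cm-1. O3-H3 makes up 54% of the stretching of the four forming and breaking bonds in the imaginary mode.

B: How far has each bond come at that point?

A: On the terms used here, the charges are IAO charges and the bond orders are of Wiberg's kind, in the IAO basis, at B3LYP-D3(BJ)/def2-SVP. The two drawn order changes stand at a bond order of 1.51 for C9-O3 at the transition state and a bond order of 1.26 for C8-O6. C8-C1 has made 34% of its change in bond order, and O6-H3 has made 71% of its change in bond order. C1-C9 has made 62% of its change in bond order, and O3-H3 has made 72% of its change in bond order. On average the four forming and breaking bonds stand at 60% of their change in bond order. The blind forecast that the transition state would be late does not hold: the saddle point is central.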